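The question is how high the barrier of the step `C[C:5](=[CH2:2])[O:7][CH2:9][C:4]#[C:1]C#N>>C[C:5]([CH2:2][C:1](C#N)=[C:4]=[CH2:9])=[O:7]` stands, and how far that number depends on what is counted.

C5 carries a methyl group, is bonded to O7, and holds the methylene end C2 by a double bond. O7 is bonded to the methylene carbon C9, which is attached to the alkyne carbon C4. The other alkyne carbon, C1, bears the cyano group. C2-C1 forms and O7-C9 breaks, and the reacting atoms form a ring of six atoms at the transition state. C5-O7 rises to a double bond, C2-C5 drops to a single bond, C9-C4 rises to a double bond, and C1-C4 drops from a triple to a double bond.

The step drawn here, read from left to right, is a propargyl Claisen-type [3,3]-sigmatropic rearrangement to an allene.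

The forecaster reasoned that the cyano group on C1 would draw electron density from the alkyne end under attack by C2, which is probably mistaken, since the group draws π density mainly from the far alkyne carbon, C4. The supposed polarization was thought to lower the transition state. The bending of the alkyne toward an allene was thought to work against it. The forecaster concluded that the barrier should lie somewhat below that of unactivated examples. For the reaction energy, the exchange of the enol ether for a ketone should be strongly favourable. Turning the alkyne into an allene should cost only a small amount. The forecaster concluded that the step should run clearly downhill.

Here the level is ωB97M-V/def2-TZVP//B3LYP-D3(BJ)/def2-SVP in the gas phase, energies are told in electronic energy and a barrier is measured from the reactant at its lowest located minimum, save where something else is named. The calculation gives a 30.4 kcal/mol barrier in electronic energy above the reactant at its lowest located minimum at ωB97M-V/def2-TZVP//B3LYP-D3(BJ)/def2-SVP in the gas phase. The blind forecast of 27.0 kcal/mol for the barrier in electronic energy above the reactant at its lowest located minimum at ωB97M-V/def2-TZVP//B3LYP-D3(BJ)/def2-SVP in the gas phase was 3.4 kcal/mol too low.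

Now the kind of energy. Zero-point energy is the vibrational energy that a molecule keeps even in its lowest vibrational state. Including it leaves a 29.1 kcal/mol barrier in electronic energy with zero-point energy above the reactant at its lowest located minimum at ωB97M-V/def2-TZVP//B3LYP-D3(BJ)/def2-SVP in the gas phase. Enthalpy comes next, with a 28.7 kcal/mol barrier in enthalpy above the reactant at its lowest located minimum at ωB97M-V/def2-TZVP//B3LYP-D3(BJ)/def2-SVP in the gas phase. Treating the low modes separately yields a 29.6 kcal/mol barrier in free energy (low modes after Grimme, 1 atm) above the reactant at its lowest located minimum at ωB97M-V/def2-TZVP//B3LYP-D3(BJ)/def2-SVP in the gas phase. The other standard state has a 29.6 kcal/mol barrier in free energy (low modes after Grimme, 1 M) above the reactant at its lowest located minimum at ωB97M-V/def2-TZVP//B3LYP-D3(BJ)/def2-SVP in the gas phase.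

The structures can then stay fixed while the method changes. Level after level on the same structures (the saddle point and the minima on both sides, from B3LYP-D3(BJ)/def2-SVP), the barrier in electronic energy above the reactant at its lowest located minimum in the gas phase reads 27.4 kcal/mol at B3LYP-D3(BJ)/def2-SVP, 27.4 kcal/mol at B3LYP-D3(BJ)/def2-TZVP, 25.8 kcal/mol at PBE0-D3(BJ)/def2-SVP, 29.7 kcal/mol at ωB97X-D/6-311+G(d,p) and 30.4 kcal/mol at ωB97M-V/def2-TZVP.

The medium is the last question. The barrier, counted from the reactant at its lowest located minimum, falls by 1.7 kcal/mol on the way from the gas phase into the SMD (solvation model based on density) continuum model of toluene, at B3LYP-D3(BJ)/def2-SVP, in electronic energy. For the second solvent, the barrier, counted from the reactant at its lowest located minimum, falls by 3.3 kcal/mol on the way from the gas phase into the SMD (solvation model based on density) continuum model of acetonitrile, at B3LYP-D3(BJ)/def2-SVP, in electronic energy.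

The step then reaches its product. The path has a reaction energy of -23.4 kcal/mol in electronic energy between the minima at the two ends of the path at ωB97M-V/def2-TZVP//B3LYP-D3(BJ)/def2-SVP in the gas phase. The separate species show a reaction energy of -23.8 kcal/mol in electronic energy between the reactant and the product, each at its lowest located minimum at ωB97M-V/def2-TZVP//B3LYP-D3(BJ)/def2-SVP in the gas phase. The blind forecast of -19.0 kcal/mol for the reaction energy in electronic energy between the reactant and the product, each at its lowest located minimum at ωB97M-V/def2-TZVP//B3LYP-D3(BJ)/def2-SVP in the gas phase was 4.8 kcal/mol too high.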